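`CO[C:3](=[O:5])[CH-:7][N+:2]#[C:8]c1cccnc1`

C3 is the carbonyl carbon of a methyl ester: it bears a methoxy group and a double bond to O5, and it is joined to C7. C7 carries one hydrogen and a formal negative charge, and it is joined in turn to N2, which carries a formal positive charge. N2 is triply bonded to C8, and C8 bears a pyridine ring through one of that ring's carbons. Drawn in full, the reaction is `CO[C:3](=[O:5])[CH-:7][N+:2]#[C:8]c1cccnc1>>CO[c:3]1[o:5][c:8](-c2cccnc2)[n:2][cH:7]1`. As drawn, from left to right, this step is a ring closure of a C-acyl nitrile ylide to an oxazole. The carbonyl oxygen O5 and the carbon C8 are the two ends of the chain O5, C3, C7, N2, C8, and the one bond that forms, C8-O5, joins these ends. C3-O5 drops to a single bond, C7-C3 rises to a double bond, and C8-N2, triple in the reactant, is drawn double in the product. The product, `CO[c:3]1[cH:7][n:2][c:8](-c2cccnc2)[o:5]1`, is a neutral five-membered ring in which C3 bears the methoxy group, C7 its hydrogen and C8 the pyridine ring. On geometries from B3LYP-D3(BJ)/def2-SVP throughout: electronic energies in the gas phase, with barriers from the reactant at its lowest located minimum. 6.0 kcal/mol at B3LYP-D3(BJ)/def2-SVP, 6.6 kcal/mol at B3LYP-D3(BJ)/def2-TZVP: this step's barrier moves by +0.6 kcal/mol between the two. In its class, 53 steps computed alike, the same change comes to +0.3 kcal/mol in the median and to between -0.2 kcal/mol and +0.7 kcal/mol in eight of ten: this step lies inside that span. At +0.3 kcal/mol the class's median move adds little, so the allowance matters most; on a next step computed alike the B3LYP-D3(BJ)/def2-SVP barrier and the class's median together estimate the barrier that B3LYP-D3(BJ)/def2-TZVP would give, allowance 0.5 kcal/mol: among the steps counted the allowance covered eight of ten or more. Taken as it is, this step's barrier at B3LYP-D3(BJ)/def2-SVP misses the one at B3LYP-D3(BJ)/def2-TZVP by 0.6 kcal/mol; after the median is added the sum, 6.3 kcal/mol, stands 0.3 kcal/mol away, within the allowance. This step is itself among the 53 steps counted.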